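`C[C@H](c1cccc(C(F)(F)F)c1)[CH:2]=[O+:8][BH3-:3]`

Reacting atoms, as drawn: C2 is a carbonyl carbon with a single hydrogen of its own, and its carbon neighbour is a stereocentre bearing a methyl group and a phenyl ring. That ring carries a trifluoromethyl group meta to the stereocentre. On the far side of O8 sits boron: B3 bears H3 and two further hydrogens.

The step: `C[C@H](c1cccc(C(F)(F)F)c1)[CH:2]=[O+:8][BH3-:3]>>C[C@H](c1cccc(C(F)(F)F)c1)[CH2:2][O:8][BH2:3]`.

The step drawn here, read from left to right, is a hydride shift from boron to carbon in the Lewis adduct of a borane and a carbonyl compound.

Reactant first. O8 is the link between C2 and B3, with a double bond to C2 and a single bond to B3. The formal charges sit on exactly these two heteroatoms: plus on O8, minus on B3. The aldehyde part and the borane part are joined through that oxygen-boron contact alone.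

Now the changes between named atoms. H3 passes from B3 to C2: the B3-H3 bond breaks and the H3-C2 bond forms. C2-O8 drops to a single bond.

Product: C2 is now a methylene carbon, with the former H3 and its original hydrogen, and its two other neighbours are the stereocentre and O8. O8 has two single bonds, one to C2 and one to B3, and carries no formal charge. B3 has three neighbours, O8 and two hydrogens, and carries no formal charge either. The product is a neutral alkoxyborane, `BOC[C@H](C)c1cccc(C(F)(F)F)c1`.

One level serves throughout, B3LYP-D3(BJ)/def2-SVP, and the energies are electronic; the geometries are those optimised in the gas phase, and a solvent model enters by single-point energies on them; the zero of every barrier is the reactant at its lowest located minimum. For this step a barrier of 18.5 kcal/mol in a conductor-like polarizable continuum model of acetonitrile stands beside one of 19.0 kcal/mol in the SMD (solvation model based on density) continuum model of acetonitrile; that makes a shift of +0.5 kcal/mol. In the class as counted, 257 steps, the same change of model shifts the barrier by +0.6 kcal/mol in the median, and by +0.3 kcal/mol to +0.8 kcal/mol in eight of ten; this step is one of the counted; it lies within that span. Turning to a further step of this class, the barrier in the SMD model of acetonitrile is estimated as the one in the conductor-like model of acetonitrile plus 0.6 kcal/mol, in most cases within 0.3 kcal/mol, the span's greatest distance from the median; the margin takes up the spread of the shift: how near a continuum model comes to a real solvent is another matter. Taking this step as the case, 18.5 kcal/mol plus 0.6 kcal/mol is 19.1 kcal/mol; computed in the SMD model of acetonitrile, the barrier is 19.0 kcal/mol, so that 0.1 kcal/mol lies between the two, inside the margin; with nothing added the gap would be 0.5 kcal/mol.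

How often such an estimate holds was counted on some computed cases of the class; for further cases it may hold less often.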